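Take the drawn structures first: `C[C:8]([CH3:2])=[C:3](C)[CH-:1][N+:10]#[C:6]C(F)F>>C[C:8](=[CH2:2])/[C:3](C)=[CH:1]\[N:10]=[CH:6]\C(F)F`. C6 carries a difluoromethyl group and a triple bond to N10, which bears the formal positive charge. Next to N10 sits C1, with one hydrogen and the formal negative charge. C1 is joined to C3, which bears a methyl group and a double bond to C8. C8 carries two methyl groups, and one of them is built on C2, the carbon that holds H2.

As drawn, from left to right, this step is a [1,6] shift of hydrogen from a methyl group, cis to the dipole on the far carbon of the vinyl group, to the nitrile carbon of a C-vinyl nitrile ylide, giving a 2-azatriene.

The drawing asks for two changes at H2: H2-C2 breaks and H2-C6 forms. Between those two carbons the chain reshuffles: C2-C8 rises to a double bond, C8-C3 drops to a single bond, C3-C1 rises to a double bond and N10-C6 drops from a triple to a double bond.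

For the bonds and atoms ahead, the charges are IAO charges and the bond orders are of Wiberg's kind, in the IAO basis, at B3LYP-D3(BJ)/def2-SVP. Where does the hydrogen stand at the saddle point? The optimised structure has lengths of 1.45 Å for H2-C6 and 1.28 Å for H2-C2 at the transition state. The two ends of the path have H2-C2 at 1.11 Å at the reactant end of the path and H2-C6 at 1.10 Å at the product end of the path.

How far has each bond to H2 come? H2-C2 has covered 40% of the way to its product bond order at the transition state, and H2-C6 has covered 39% of the way to its product bond order. H2-C2 and H2-C6 are about equally far along at the transition state, with a synchronicity of 0.99 at the transition state. And the carbon chain between them? At this point the calculation finds a bond order of 1.23 for C2-C8 at the transition state, a bond order of 1.27 for C3-C1 and a bond order of 1.49 for C8-C3.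

Does the travelling hydrogen change its charge on the way? The computed values are H2 with a charge of 0.14 e at the reactant end of the path and H2 with a charge of 0.13 e at the transition state.

Does the saddle point sit nearer the reactant or the product, and is there any stop on the way? The saddle point is early, and the path runs in one stage.

That leaves the energy, the figure a bench chemist wants. For this, here the level is B3LYP-D3(BJ)/def2-TZVP//B3LYP-D3(BJ)/def2-SVP in the gas phase, energies are told in electronic energy and a barrier is measured from the minimum at the reactant end of the path, save where something else is named. The climb to the saddle point comes out as an 11.6 kcal/mol barrier above the minimum at the reactant end of the path, in electronic energy at B3LYP-D3(BJ)/def2-TZVP//B3LYP-D3(BJ)/def2-SVP in the gas phase. Where does the step end? It closes with a reaction energy that comes to -22.0 kcal/mol between the minima at the two ends of the path, in electronic energy at B3LYP-D3(BJ)/def2-TZVP//B3LYP-D3(BJ)/def2-SVP in the gas phase.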